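In the reactant `CO[B:3](OC)[C:9](C)(C)[C:1](CC#N)=[O:6]`, the boron atom B3 bears two methoxy groups and is bonded to C9. That carbon carries two methyl groups and is joined to C1, the carbon of a ketone, whose oxygen is O6. The other substituent on C1 is a methylene group that ends in a cyano group. C9 itself bears no hydrogen. The product is `CO[B:3](OC)[O:6][C:1](CC#N)=[C:9](C)C`. As drawn, from left to right, this step is a 1,3-shift of boron from carbon to oxygen in an alpha-boryl ketone. The product has no ketone group: it is an alkene with C1 and C9 as its two carbons, and O6 on C1 links that alkene to boron. Boron there has three oxygen neighbours, the two methoxy oxygens and O6, and no carbon neighbour. On the product side the new bond is B3-O6. B3-C9 is gone. C9-C1 rises to a double bond, and C1-O6 drops to a single bond. O6 ends with two bonded neighbours, C1 and B3, where the reactant has C1 alone, and C9 ends with three neighbours, all of them carbon, where the reactant has four, one of them boron.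

The energies are electronic, in the gas phase; by reaction energy is meant the difference between the reactant and the product, each at its lowest located minimum; both levels are run on one set of geometries, from B3LYP-D3(BJ)/def2-SVP. The reaction energy of this step is -20.5 kcal/mol at M06-2X/def2-TZVP, -17.2 kcal/mol at ωB97M-V/def2-TZVP; that is a shift of +3.3 kcal/mol. Over 88 counted steps of this class, the median shift is +3.2 kcal/mol, with eight of ten between +2.5 kcal/mol and +3.7 kcal/mol; among those counted, this step lies inside that span. For a further step in this class, its reaction energy at M06-2X/def2-TZVP plus 3.2 kcal/mol stands for the one at ωB97M-V/def2-TZVP; 0.7 kcal/mol is the margin, as far as that span reaches from the median; that margin is on the change of level alone. Worked on this step, -20.5 kcal/mol plus 3.2 kcal/mol makes -17.3 kcal/mol; at ωB97M-V/def2-TZVP the calculation gives -17.2 kcal/mol, a gap of 0.1 kcal/mol, inside the margin; without the median shift the two values lie 3.3 kcal/mol apart.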